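`FC(F)(F)[C:9]([CH:1]=[CH2:5])=[O:6].C1CO[CH:2]=[CH:8]C1>>FC(F)(F)[C:9]1=[CH:1][CH2:5][C@H:8]2CCCO[C@H:2]2[O:6]1`

`[CH2:5]=[CH:1][CH:9]=[O:6].C1CO[CH:2]=[CH:8]C1>>C1CO[C@H:2]2[O:6][CH:9]=[CH:1][CH2:5][C@H:8]2C1`

One class holds both reactions shown: taken from left to right as drawn, either one is a hetero-Diels-Alder reaction of a heterodiene with an alkene.

The trifluoroacetyl member and the formyl member differ in the group on C1: a trifluoroacetyl group in the trifluoroacetyl member, a formyl group in the formyl member. Within that group, C9 bears a trifluoromethyl group in the trifluoroacetyl member and a hydrogen atom in the formyl member. The left-hand side of each reaction holds two molecules: an open chain of C5, C1, C9 and O6, with double bonds at C5-C1 and C9-O6, and a six-membered ring with one ring oxygen, whose double bond C8-C2 has C2 bonded to that oxygen. The right-hand side holds one molecule with two six-membered rings that share C8-C2; the new ring runs through C5, C8, C2, O6, C9 and C1. C5-C8 forms, and O6-C2 forms. C5-C1 drops to a single bond, C9-O6 drops to a single bond, C8-C2 drops to a single bond, and C1-C9 rises to a double bond. On each side, the trifluoromethyl group or the hydrogen atom stands directly on C9, an atom whose bonds change, next to O6 and C1.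

Right-hand side less left-hand side, taken between the separate, relaxed molecules of the two sides: that is either member's reaction energy; which member has the lower, that is the more negative, reaction energy is said only for differences above 1.0 kcal/mol; at neither level is a structure relaxed again: reactants and products stand as optimised at B3LYP-D3(BJ)/def2-SVP; only the level changes; the reaction energies stay electronic and in the gas phase.

At B3LYP-D3(BJ)/def2-SVP, -37.4 kcal/mol is computed as the reaction energy of the trifluoroacetyl member, -33.6 kcal/mol as that of the formyl member: the trifluoroacetyl member is lower in reaction energy by 3.8 kcal/mol.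

The trifluoroacetyl member has a reaction energy of -37.6 kcal/mol at ωB97M-V/def2-TZVP, the formyl member one of -33.7 kcal/mol; the two differ by 3.9 kcal/mol, with the trifluoroacetyl member the lower.

The difference, the formyl member's reaction energy less the trifluoroacetyl member's, is itself a reaction energy: that of a formal exchange, the formyl member's reaction run forwards and the trifluoroacetyl member's run backwards.

Putting ωB97M-V/def2-TZVP in place of B3LYP-D3(BJ)/def2-SVP shifts the trifluoroacetyl member's reaction energy by -0.2 kcal/mol and the formyl member's by -0.1 kcal/mol; that takes the difference from +3.8 kcal/mol to +3.9 kcal/mol: a change of 0.1 kcal/mol.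

For 112 pairs from 141 reactions of the class, 0.2 kcal/mol is the median size of a difference's change, 0.7 kcal/mol that of a reaction energy's shift; in eight pairs out of ten the change is 0.6 kcal/mol or less; a lower member is named at B3LYP-D3(BJ)/def2-SVP in 76 pairs; at ωB97M-V/def2-TZVP that member stays lower in 74, gives way in none, and the call is too close in 2; this pair is part of that count.

For a pair of the class that was not counted, take the difference as it stands at B3LYP-D3(BJ)/def2-SVP and use that value at ωB97M-V/def2-TZVP: eight pairs out of ten stay within 0.6 kcal/mol; the ranking is kept in 74 of 76 ranked pairs; one reaction energy alone shifts by 0.7 kcal/mol in the median, at least double the 0.2 kcal/mol of a difference; what is measured is the change of level, not the error of either level.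

In this pair the difference changes by 0.1 kcal/mol, within the rule's 0.6 kcal/mol; the ranking is the same both times: the trifluoroacetyl member lies lower at B3LYP-D3(BJ)/def2-SVP and at ωB97M-V/def2-TZVP.

How often such an estimate holds was counted on some computed cases of the class; for further cases it may hold less often.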